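Which bonds have to be made and broken in this step, `C/[N:7]=[CH:2]/[CH:9]=[CH:3]\[O:1][C:5](=O)c1ccc(Cl)cc1>>C[N:7](/[CH:2]=[CH:9]\[CH:3]=[O:1])[C:5](=O)c1ccc(Cl)cc1`, and what sits on each side of it?

N7-C5 has to be made and O1-C5 has to be broken. As drawn, from left to right, this step is a 1,5-shift of an acyl group from oxygen to nitrogen.

Take the left side atom by atom. The reactant is an open chain that holds an imine and an enol ester in one molecule. N7 carries a methyl group and is double-bonded to C2. C2 carries one hydrogen and is single-bonded to C9, and C9, also with one hydrogen, is double-bonded to C3. C3 carries one hydrogen and the oxygen O1, which links the chain to the acyl carbon C5. C5 is a carbonyl carbon: besides O1 it holds its own doubly bonded oxygen and a benzene ring with a chlorine para to C5. As drawn, C2 and O1 stand cis across the double bond between C9 and C3.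

The right side is an open chain as well, with an amide and an aldehyde in one molecule. N7 is the amide nitrogen, with single bonds to the methyl group, C2 and C5. O1 is bonded to C3 alone. C3-O1 rises to a double bond, and C3, with its one hydrogen, is the aldehyde carbon. N7-C2 drops to a single bond. C2-C9 rises to a double bond, and C9-C3 drops to a single bond. As drawn, N7 and C3 stand cis across the double bond between C2 and C9.

A reaction energy is the difference between the reactant and the product, each at its lowest located minimum; the two levels differ in how the energy is computed, not in the structures: the geometries are those of B3LYP-D3(BJ)/def2-SVP; electronic energies in the gas phase are used throughout. For this step the calculation gives a reaction energy of -6.0 kcal/mol at B3LYP-D3(BJ)/def2-SVP and of -4.4 kcal/mol at B3LYP-D3(BJ)/def2-TZVP, a shift of +1.6 kcal/mol. Among the 156 steps counted for this class, shifts run from +0.6 kcal/mol to +2.4 kcal/mol in eight cases of ten, with a median of +1.5 kcal/mol; this step, one of those counted, lies inside that span. On a further step of the class, the class's rule gives that step's reaction energy at B3LYP-D3(BJ)/def2-TZVP as the one at B3LYP-D3(BJ)/def2-SVP plus 1.5 kcal/mol; 0.9 kcal/mol is the margin, that span's farthest reach from its median; the margin tells how well the one level can stand in for the other in this class, not how accurate either is. Worked on this step, -6.0 kcal/mol plus 1.5 kcal/mol makes -4.5 kcal/mol; the calculation at B3LYP-D3(BJ)/def2-TZVP has -4.4 kcal/mol, a gap of 0.1 kcal/mol, inside the margin.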